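In `C[C:6](=[CH2:2])[CH-:9][N+:4]#[C:3]c1cccc(Cl)c1>>C[C:6]1=[CH:9][N:4]=[C:3](c2cccc(Cl)c2)[CH2:2]1` the one bond to be made is C3-C2, and none has to be broken. The reactant is a neutral open chain of five atoms, C2, C6, C9, N4 and C3, with a formal negative charge on C9 and a formal positive charge on N4. C2 is a terminal methylene carbon, joined by a double bond to C6. C6 bears a methyl group and is joined by a single bond to C9, which carries one hydrogen. N4 stands between C9 and C3, with a single bond to C9 and a triple bond to C3. C3 bears a phenyl ring with a chlorine atom at the meta position. The new bond joins the two ends of the chain into a five-membered ring of C2, C3, N4, C9 and C6. In the same step C6-C2 drops to a single bond, C9-C6 rises to a double bond, and C3-N4 drops from a triple to a double bond. Formal charges are absent from the product: N4 is a ring nitrogen between C3 and C9, and C2 is a saturated ring carbon with two hydrogens between C3 and C6.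

Of this reaction's class 53 reactions are computed by us and summarised on a card (the numbers of one class's reactions, counted together); each is, as drawn, a 1,5-electrocyclisation of a C-vinyl nitrile ylide; they all start from a nitrile ylide with a prop-1-en-2-yl group on the carbanion carbon and a carbon group on the nitrile carbon, a C-vinyl nitrile ylide with methyl on the nitrile carbon and a group on the inner carbon of the vinyl group or a C-vinyl nitrile ylide with a para-substituted phenyl ring on the nitrile carbon. At ωB97M-V/def2-TZVP//B3LYP-D3(BJ)/def2-SVP in the gas phase, all energies are electronic; a barrier counts from the minimum at the reactant end of the path. With 9.9 kcal/mol as their median, eight of ten of the card's barriers fall between 9.1 kcal/mol and 10.8 kcal/mol. Estimating each member by the median of all the others gives a mean absolute error of 0.6 kcal/mol, and 100% of the members come out within two kcal/mol. The card's estimate for this reaction, made without it, comes to 9.9 kcal/mol. Calculated, this reaction's barrier is 9.4 kcal/mol. Of the card's barriers eight in ten fill a range, and this one lies inside it. By 0.5 kcal/mol the estimate is too high: a miss about as large as the card's mean error, 0.6 kcal/mol. At the saddle point, for C3-C2 the card's middle eight tenths run from 2.43 Å to 2.46 Å, the card's estimate is 2.45 Å, the calculated length 2.45 Å.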